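The task is to follow the reaction `C[N-:8][N+:6]#[C:9]C(F)(F)F.C[C:1](c1ncco1)=[O:7]>>C[N:8]1[N:6]=[C:9](C(F)(F)F)[O:7][C@@:1]1(C)c1ncco1` along its path from the reactant end to the product end, and to state where the transition state lies and how high the barrier is.

The reacting atoms form a ring of five atoms: N8, N6 and C9 come from `C[N-:8][N+:6]#[C:9]C(F)(F)F`, C1 and O7 from `C[C:1](=[O:7])c1ncco1`. As drawn, from left to right, this step is a 1,3-dipolar cycloaddition of a nitrile imine to a carbonyl group. Two bonds form, C9-O7 and N8-C1. In `C[N-:8][N+:6]#[C:9]C(F)(F)F`, N8 carries a methyl group and the formal negative charge, N6 carries the formal positive charge, and C9, joined to N6 by a triple bond, carries the trifluoromethyl group. In `C[C:1](=[O:7])c1ncco1`, the carbonyl carbon C1 carries a methyl group and an oxazole ring, and O7 is the carbonyl oxygen. The ring of `C[N:8]1[N:6]=[C:9](C(F)(F)F)[O:7][C@@:1]1(C)c1ncco1` runs N8, N6, C9, O7, C1 and back to N8, so N8 ends up bonded to both N6 and C1, and O7 to both C1 and C9. O7-C1 drops to a single bond, and C9-N6 is drawn double on the product side. The drawn product is neutral, with formal charges on neither N8 nor N6. Each substituent stays on its atom: the trifluoromethyl group on C9, the methyl group on N8, the methyl group and the oxazole ring on C1. C1 ends with four different groups around it.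

Two conventions apply. Unless something else is named, an energy here is an electronic energy at B3LYP-D3(BJ)/def2-SVP in the gas phase, and a barrier is counted from the complex of the two partners. By bond order is meant the Wiberg bond order in the IAO basis, by charge the IAO charge.

The pairs to watch are C9 with O7 and N8 with C1: at 2% of the stretch of the path in which the bonds change the electronic energy at B3LYP-D3(BJ)/def2-SVP in the gas phase is 7.5 kcal/mol above the complex of the two partners, with C9-O7 at 2.41 Å (bond order 0.05), N8-C1 at 2.57 Å (0.06).

Where does the transition state lie on this stretch? The transition state comes at 37% of the stretch of the path in which the bonds change. Judged by how far the bond changes have come, the transition state is early.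

How high is the barrier? The calculation gives a barrier in electronic energy above the complex of the two partners at B3LYP-D3(BJ)/def2-SVP in the gas phase that comes to 12.6 kcal/mol. Beside it stands a barrier in electronic energy above the complex of the two partners at ωB97M-V/def2-TZVP//B3LYP-D3(BJ)/def2-SVP in the gas phase that comes to 13.9 kcal/mol. The path runs in one stage.

Now back to C9, O7, N8 and C1, the atoms of the two new bonds: at 99% of the stretch of the path in which the bonds change the electronic energy at B3LYP-D3(BJ)/def2-SVP in the gas phase is 26.1 kcal/mol below the complex of the two partners, with C9-O7 at 1.39 Å (bond order 0.99), N8-C1 at 1.58 Å (0.88).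

At 99% of that stretch the path is not yet at its end: the energy there lies 14.0 kcal/mol above the minimum at the product end of the path. For the step as a whole, the calculation finds a reaction energy of -40.1 kcal/mol in electronic energy between the minima at the two ends of the path at B3LYP-D3(BJ)/def2-SVP in the gas phase. B3LYP-D3(BJ)/def2-SVP puts this step's reaction energy too high: on the same geometries ωB97M-V/def2-TZVP gives -50.2 kcal/mol.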